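Which bonds have to be made and broken in `CCOC(=O)[C@H:2]1[CH:6]=[N:7][CH2:4]1>>CCOC(=O)/[CH:2]=[CH:6]\[N:7]=[CH2:4]`, and how high is the barrier of this step?

C2-C4 has to break, C2-C6 rises to a double bond, N7-C4 rises to a double bond, and C6-N7 drops to a single bond. The step drawn here, read from left to right, is a four-electron ring opening of a 1-azetine.

The reactant is an ethyl ester built on a four-membered ring of three carbons and one nitrogen. Going round the ring, the atoms are C2, C6, N7 and C4, and C4 closes back onto C2. C2 carries the ester group through its carbonyl carbon and also one hydrogen, and it is drawn as a stereocentre with a defined configuration. C6 carries one hydrogen and shares the ring's one double bond with N7. N7 carries no hydrogen and no formal charge, and a single bond joins it to C4. C4 is a methylene carbon, with two hydrogens, and stands between N7 and C2. The four bonds on the list of changes are the four bonds of the ring, so every ring bond is involved. The carbonyl group, the ether oxygen and the ethyl chain of the ester lie outside the ring, and none of their bonds is on that list.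

The product, `[CH2:4]=[N:7]/[CH:6]=[CH:2]\C(=O)OCC`, is an isomer of the reactant and has no ring. Its new double bonds are C2-C6 and N7-C4, and C4 is now a methylene end. C2 has lost its stereocentre, and as drawn the ester group and N7 stand on the same side of the C2-C6 double bond.

Both barriers count from the reactant at its lowest located minimum, at B3LYP-D3(BJ)/def2-SVP, with geometries and harmonic frequencies of that level, as an ideal gas at 298.15 K and 1 atm; in this class one molecule passes through the saddle point. A Gibbs free energy of activation adds to the electronic barrier the changes in zero-point energy, thermal enthalpy and, times minus the temperature, entropy. In electronic energy 31.6 kcal/mol, in free energy 30.8 kcal/mol: this reaction's correction comes to -0.8 kcal/mol. In the 329 reactions counted for this class the median correction is -1.6 kcal/mol, four in five from -2.4 kcal/mol to -1.1 kcal/mol; here it lies over that range. Among these reactions a correction of -1.6 kcal/mol brought the electronic barrier to the one in free energy, within a margin of 0.8 kcal/mol, in at least four cases in five. 31.6 kcal/mol less 1.6 kcal/mol leaves 30.0 kcal/mol; computed: 30.8 kcal/mol; the gap, 0.8 kcal/mol, lies inside the margin; the margin is the longer of that range's two sides from the median, so a reaction beyond the end nearer the median can still lie inside it.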